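The bonds to be made and broken can be read off `C[c:5]1nc[cH:4][n:3][n:6]1.COc1cccc([C:2]#[CH:7])c1>>COc1cccc(-[c:2]2[c:5](C)nc[cH:4][cH:7]2)c1.[N:3]#[N:6]`: C5-C2 and C4-C7 form, while C5-N6 and N3-C4 break. In `C[c:5]1nc[cH:4][n:3][n:6]1`, C5 carries the methyl group and is bonded to N6, C4 is bonded to N3, and N3 and N6 are neighbours in the ring. In `[CH:7]#[C:2]c1cccc(OC)c1`, C2 carries the aryl group and C7 carries hydrogen. Once both ring bonds to nitrogen have gone, N3 and N6 leave as `N#N`.

What kind of step is this, and does anything stop on the path between the saddle point and the products?

As drawn, from left to right, this step is a Diels-Alder reaction of a triazine or pyridazine with an alkyne in which dinitrogen leaves in the same kinetic step.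

From the saddle point the path followed at this level leads down to the aromatic ring and dinitrogen and passes the bicyclic adduct's geometry without stopping at a minimum.

How high, then, is the one saddle point? That question needs a convention before it can take a number. Unless something else is named, an energy here is an electronic energy at ωB97M-V/def2-TZVP on geometries from B3LYP-D3(BJ)/def2-SVP in the gas phase and a barrier is counted from the separated molecules. On that footing the step has a barrier of 23.8 kcal/mol above the separated molecules, in electronic energy at ωB97M-V/def2-TZVP//B3LYP-D3(BJ)/def2-SVP in the gas phase.

Does that number survive a change in the kind of energy? Zero-point energy is the vibrational energy that a molecule keeps even in its lowest vibrational state. Including it, the calculation arrives at a barrier of 24.4 kcal/mol above the separated molecules, in electronic energy with zero-point energy at ωB97M-V/def2-TZVP//B3LYP-D3(BJ)/def2-SVP in the gas phase. At B3LYP-D3(BJ)/def2-SVP in the gas phase, electronic energy with zero-point energy in place of electronic energy moves the barrier, counted from the separated molecules, by 0.6 kcal/mol: the two values count as about the same.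

Enthalpy is the next kind to try, and the step then has a barrier of 24.0 kcal/mol above the separated molecules, in enthalpy at ωB97M-V/def2-TZVP//B3LYP-D3(BJ)/def2-SVP in the gas phase.

What does free energy make of the same saddle point? The harmonic treatment yields a barrier of 37.7 kcal/mol above the separated molecules, in free energy (harmonic, 1 atm) at ωB97M-V/def2-TZVP//B3LYP-D3(BJ)/def2-SVP in the gas phase. At B3LYP-D3(BJ)/def2-SVP in the gas phase, free energy (harmonic, 1 atm) in place of electronic energy raises the barrier, counted from the separated molecules, by 13.9 kcal/mol. With the low modes treated differently, the figure becomes a barrier of 38.7 kcal/mol above the separated molecules, in free energy (low modes after Grimme, 1 atm) at ωB97M-V/def2-TZVP//B3LYP-D3(BJ)/def2-SVP in the gas phase.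

Does the standard state matter as well? The harmonic figure on the new standard state is a barrier of 35.8 kcal/mol above the separated molecules, in free energy (harmonic, 1 M) at ωB97M-V/def2-TZVP//B3LYP-D3(BJ)/def2-SVP in the gas phase. Its counterpart for the low modes is a barrier of 36.8 kcal/mol above the separated molecules, in free energy (low modes after Grimme, 1 M) at ωB97M-V/def2-TZVP//B3LYP-D3(BJ)/def2-SVP in the gas phase.

What happens when the geometries stay put and the method of the energy changes? With the saddle point and the minima on both sides kept as optimised at B3LYP-D3(BJ)/def2-SVP, the barrier in electronic energy above the separated molecules in the gas phase comes to 18.2 kcal/mol at B3LYP-D3(BJ)/def2-SVP, 16.8 kcal/mol at B3LYP-D3(BJ)/6-31G(d), 21.7 kcal/mol at M06-2X/6-311+G(d,p), 15.2 kcal/mol at PBE0-D3(BJ)/def2-SVP and 23.8 kcal/mol at ωB97M-V/def2-TZVP. Set against the level of the geometries, from B3LYP-D3(BJ)/def2-SVP to B3LYP-D3(BJ)/6-31G(d)//B3LYP-D3(BJ)/def2-SVP the barrier, counted from the separated molecules, falls by 1.4 kcal/mol; both barriers are in electronic energy in the gas phase. Next in the comparison, from B3LYP-D3(BJ)/def2-SVP to M06-2X/6-311+G(d,p)//B3LYP-D3(BJ)/def2-SVP the barrier, counted from the separated molecules, rises by 3.5 kcal/mol; both barriers are in electronic energy in the gas phase. In turn, from B3LYP-D3(BJ)/def2-SVP to PBE0-D3(BJ)/def2-SVP//B3LYP-D3(BJ)/def2-SVP the barrier, counted from the separated molecules, falls by 3.0 kcal/mol; both barriers are in electronic energy in the gas phase.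

And what does a surrounding continuum do to the barrier? At B3LYP-D3(BJ)/def2-SVP, in electronic energy, a conductor-like polarizable continuum model of acetonitrile in place of the gas phase raises the barrier, counted from the separated molecules, by 1.2 kcal/mol. With the second model of that solvent, at B3LYP-D3(BJ)/def2-SVP, in electronic energy, the SMD (solvation model based on density) continuum model of acetonitrile in place of the gas phase raises the barrier, counted from the separated molecules, by 1.9 kcal/mol. For the other solvent, at B3LYP-D3(BJ)/def2-SVP, in electronic energy, a conductor-like polarizable continuum model of toluene in place of the gas phase moves the barrier, counted from the separated molecules, by 0.7 kcal/mol: the two values count as about the same. Its second model brings a further answer: at B3LYP-D3(BJ)/def2-SVP, in electronic energy, the SMD (solvation model based on density) continuum model of toluene in place of the gas phase raises the barrier, counted from the separated molecules, by 2.0 kcal/mol.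

Where does the step lead?

The path has a reaction energy of -87.0 kcal/mol between the minima at the two ends of the path, in electronic energy at B3LYP-D3(BJ)/def2-SVP in the gas phase.

The step has a reaction energy of -91.9 kcal/mol between the minima at the two ends of the path, in electronic energy at ωB97M-V/def2-TZVP//B3LYP-D3(BJ)/def2-SVP in the gas phase.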